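On seeing `C(=C(/C)[CH:9]=[CH2:2])/[C@@H]1C(O)=CC(=O)S1.[N+:7]([O-:8])#[C:3]C1CCCCC1>>C1(O)=CC(S[C@@H]1/C=C(/[C@H:9]1[O:8][N:7]=[C:3]([CH2:2]1)C1CCCCC1)C)=O`, the forecaster thought that the carbon-carbon bond should run ahead of the carbon-oxygen bond. In kind, the step is a cycloaddition of a nitrile oxide to a terminal alkene. The forecaster was given the drawings, the changing bonds, the method and what was asked, and no number.

Two bonds form, C2-C3 and C9-O8. The product carries a new five-membered ring holding one nitrogen and one oxygen, with the cyclohexyl group on its carbon-nitrogen double bond. C2 is the terminal methylene carbon of the substrate's vinyl end, and C9 is the inner carbon of that end, carrying the methyl-bearing alkene chain. The sulfur ring of the substrate, with its hydroxyl and carbonyl groups, is the same on both sides of the drawing.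

The forecaster expected C2-C3 to be the shorter of the two forming bonds at the saddle point. It expected C9-O8 to be noticeably longer. The forecaster reasoned that the substitution at C9 would stretch that distance. It argued that conjugation of the alkenyl group with the reacting double bond should stabilise developing character at C9. That should bring the transition state slightly earlier and should leave both forming bonds fairly long.

For the barrier, the forecaster thought that the bending of the nitrile oxide at C3 and N7 from its linear form would be the main cost. Donation from the cyclohexyl group was thought to change the barrier little. Conjugation in the diene should lower the barrier a little. The hydroxyl and thiolactone groups might bind the nitrile oxide fairly well before reaction, and the forecaster reasoned that losing this binding would raise the barrier. The forecaster weighed these effects and concluded with a single figure.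

Now to the calculation. The energies and structures were computed with the neural network potential OrbMol v2. The potential mimics ωB97M-V/def2-TZVPD. A small network taught on related steps at the potential's target DFT level corrected geometries and energies alike. The scale is gas-phase electronic energy, from the complex of the two partners.

This step comes out with a barrier of 22.2 kcal/mol. The blind guess of 14.0 kcal/mol for the barrier came out 8.2 kcal/mol too low. Over the whole step the calculation yields a -37.3 kcal/mol reaction energy, between the two end minima. The barrier counts from a single arrangement and conformer of the partners, and a lower one may exist.

In the product the two new bonds show C2-C3 at 1.50 Å at the path's end and C9-O8 at 1.45 Å at the product end of the path. GFN2-xTB gave both the charges and the Wiberg bond orders. The saddle point has C2-C3 with a bond order of 0.28 at the saddle point and C9-O8 with a bond order of 0.17. The three bonds carried over from the reactants appear there as C2-C9 with a bond order of 1.63, C3-N7 with a bond order of 2.10 and N7-O8 with a bond order of 1.37.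

Turning to distances, the optimised structure has C2-C3 of length 2.16 Å at the transition state. The guess of 2.25 Å for C2-C3 turned out 0.09 Å too long. The other new bond stands with C9-O8 at 2.33 Å at the transition state. The guess of 2.40 Å for C9-O8 ended up 0.07 Å too long.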